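In the nitrone `C=C/[CH:6]=[N+:4](/C)[O-:9]`, C6 bears a vinyl group and one hydrogen, N4 bears a methyl group, and O9 carries the formal negative charge. In the cyclopentene `FC(F)[C:2]1=[CH:5]CCC1`, C2 bears a difluoromethyl group and C5 bears one hydrogen. The two partners combine as drawn: `C=C/[CH:6]=[N+:4](/C)[O-:9].FC(F)[C:2]1=[CH:5]CCC1>>C=C[C@H:6]1[N:4](C)[O:9][C@@:2]2(C(F)F)CCC[C@@H:5]12`.

The step drawn here, read from left to right, is a 1,3-dipolar cycloaddition of a nitrone to an alkene. The group on the reacting carbon of the ring sits under the dipole's middle atom, and the ring that holds the reacting double bond points away from that atom.

Two bonds form, C6-C5 and O9-C2, and a new ring closes. C6-N4 drops to a single bond, and C5-C2 drops to a single bond.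

From the structures one would expect the vinyl group on C6 to raise the intrinsic barrier slightly. The forecaster reasoned that closing O9-C2 on a fully substituted carbon would be demanding. It judged the trisubstituted alkene to be less reactive than a terminal one. The forecaster reasoned that trading two pi bonds for two sigma bonds would release energy. It expected the lost conjugation between the vinyl group and the nitrone to trim that gain, and it expected the quaternary carbon C2 and the cis ring fusion to trim it further.

Turning to the calculation, here the level is ωB97M-V/def2-TZVP//B3LYP-D3(BJ)/def2-SVP in the gas phase, energies are told in electronic energy and a barrier is measured from the separated molecules, save where something else is named. The climb to the saddle point comes out as a barrier that comes to 14.7 kcal/mol in electronic energy above the separated molecules at ωB97M-V/def2-TZVP//B3LYP-D3(BJ)/def2-SVP in the gas phase. The blind forecast of 18.0 kcal/mol for the barrier in electronic energy above the separated molecules at ωB97M-V/def2-TZVP//B3LYP-D3(BJ)/def2-SVP in the gas phase turned out 3.3 kcal/mol too high.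

The same saddle point carries other numbers once the kind of energy changes. The ladder starts with a barrier that comes to 16.1 kcal/mol in electronic energy with zero-point energy above the separated molecules at ωB97M-V/def2-TZVP//B3LYP-D3(BJ)/def2-SVP in the gas phase. Its next rung is a barrier that comes to 15.3 kcal/mol in enthalpy above the separated molecules at ωB97M-V/def2-TZVP//B3LYP-D3(BJ)/def2-SVP in the gas phase. The free energy of activation is the difference in Gibbs free energy between the saddle point and the starting molecules, the quantity that enters a rate constant. The harmonic treatment yields a barrier that comes to 30.3 kcal/mol in free energy (harmonic, 1 atm) above the separated molecules at ωB97M-V/def2-TZVP//B3LYP-D3(BJ)/def2-SVP in the gas phase. The treatment of the low modes yields a barrier that comes to 30.6 kcal/mol in free energy (low modes after Grimme, 1 atm) above the separated molecules at ωB97M-V/def2-TZVP//B3LYP-D3(BJ)/def2-SVP in the gas phase. A change of standard state brings a barrier that comes to 28.4 kcal/mol in free energy (harmonic, 1 M) above the separated molecules at ωB97M-V/def2-TZVP//B3LYP-D3(BJ)/def2-SVP in the gas phase. With both changes, the calculation arrives at a barrier that comes to 28.7 kcal/mol in free energy (low modes after Grimme, 1 M) above the separated molecules at ωB97M-V/def2-TZVP//B3LYP-D3(BJ)/def2-SVP in the gas phase.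

The level of theory is the next thing to vary. Level after level on the same structures (the saddle point and the minima on both sides, from B3LYP-D3(BJ)/def2-SVP), the barrier in electronic energy above the separated molecules in the gas phase reads 8.4 kcal/mol at B3LYP-D3(BJ)/def2-SVP, 16.1 kcal/mol at M06-2X/def2-TZVP, 7.6 kcal/mol at PBE0-D3(BJ)/def2-SVP and 14.7 kcal/mol at ωB97M-V/def2-TZVP. Against the geometry's own level, going from B3LYP-D3(BJ)/def2-SVP to M06-2X/def2-TZVP//B3LYP-D3(BJ)/def2-SVP, in electronic energy in the gas phase, raises the barrier, counted from the separated molecules, by 7.7 kcal/mol. In the same comparison, going from B3LYP-D3(BJ)/def2-SVP to PBE0-D3(BJ)/def2-SVP//B3LYP-D3(BJ)/def2-SVP, in electronic energy in the gas phase, moves the barrier, counted from the separated molecules, by 0.8 kcal/mol: the two values count as about the same.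

Continuum models of the medium come last. First, at B3LYP-D3(BJ)/def2-SVP, in electronic energy, a conductor-like polarizable continuum model of toluene in place of the gas phase raises the barrier, counted from the separated molecules, by 2.6 kcal/mol. Next, at B3LYP-D3(BJ)/def2-SVP, in electronic energy, the SMD (solvation model based on density) continuum model of toluene in place of the gas phase raises the barrier, counted from the separated molecules, by 3.3 kcal/mol. Then, at B3LYP-D3(BJ)/def2-SVP, in electronic energy, a conductor-like polarizable continuum model of acetonitrile in place of the gas phase raises the barrier, counted from the separated molecules, by 4.8 kcal/mol. Finally, at B3LYP-D3(BJ)/def2-SVP, in electronic energy, the SMD (solvation model based on density) continuum model of acetonitrile in place of the gas phase raises the barrier, counted from the separated molecules, by 4.8 kcal/mol.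

What remains is where the step leads. The path ends with a -13.6 kcal/mol reaction energy in electronic energy between the minima at the two ends of the path at B3LYP-D3(BJ)/def2-SVP in the gas phase. It also shows a -21.9 kcal/mol reaction energy in electronic energy between the minima at the two ends of the path at ωB97M-V/def2-TZVP//B3LYP-D3(BJ)/def2-SVP in the gas phase. The two sides have a -34.4 kcal/mol reaction energy in electronic energy between the separate, relaxed molecules of the two sides at ωB97M-V/def2-TZVP//B3LYP-D3(BJ)/def2-SVP in the gas phase. Concerning the overall energy of the step, the blind forecast of -22.0 kcal/mol for the reaction energy in electronic energy between the separate, relaxed molecules of the two sides at ωB97M-V/def2-TZVP//B3LYP-D3(BJ)/def2-SVP in the gas phase turned out 12.4 kcal/mol too high.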